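How high is the barrier when the amide bond turns in the two molecules before you? The source of geometries and energies is the neural network potential OrbMol v2. Begin with the drawings. Here is case A: `c1(c[c:1]([c:2]([C:3]([N:7]2[CH2:4]CS(C[CH2:6]2)(=O)=O)=[O:5])s1)NC(Nc1ccc(Cl)cc1)=O)C(C)(C)C`. Here is case B: `C[C@]12C[C@@H:10](CC(C)(C)C2)[N:11]([C:12]([c:13]2cc(c(cc2OC)-c2cc(NC(C)=O)ccc2)Cl)=[O:9])[CH2:8]1`. Each shows a turn about the bond from carbon to nitrogen of a tertiary amide. What is alike at the moving part? In each, the carbonyl carbon carries an aromatic ring on one side and a ring nitrogen on the other. What differs there? In case A, C3 sits on C2 of a thiophene, with the ring sulfur as one neighbour of C2 and C1, bearing a urea nitrogen, as the other. N7 belongs to a six-membered ring that holds a sulfone, and the methylene groups C4 and C6 flank it. In case B, C12 sits on C13 of a benzene ring, and a ring carbon bearing a methoxy group stands next to C13. N11 belongs to a five-membered ring within a bridged bicycle; the methylene C8 stands on one side of it, and the ring-junction methine C10 stands on the other. These molecules differ in more than the groups next to the axis. Take case A first. In the form it leaves C6 of case A stands on the side of O5, and in the form it reaches C4 does. C6 and C4 of case A are alike in the drawing, so any gap between the ends comes from the shape of the rest. How far does the amide turn? The dihedral angle O5-C3-N7-C4 of case A is about 140° in the form it leaves, 66° at the saddle and about 5° in the form it reaches. The torsion O5-C3-N7-C6 of case A reads -66° at the saddle point, against about -5° in the form it leaves and about -140° in the form it reaches. At the saddle point C6 and C4 of case A straddle the carbonyl plane and lean toward O5. What does the axis itself do? C3-N7 of case A reads 1.44 Å in the transition state, against 1.38 Å in the form it leaves and 1.38 Å in the form it reaches. The angle sum at N7 of case A moves from 352° through about 340° in the transition state to 352°. C3-C2 of case A reads 1.43 Å in the transition structure, against 1.46 Å in the form it leaves and 1.46 Å in the form it reaches. The departure from flat about C2-C3 of case A moves from about 15° through about 0° at the saddle to about 15°. The potential was trained to match ωB97M-V in def2-TZVPD. Now turn to case B. In the form it leaves C8 of case B stands on the side of O9, and in the form it reaches C10 does. In the form it leaves C12-N11 of case B is 1.35 Å, at the transition state 1.43 Å, in the form it reaches 1.35 Å. The group joined through C13-C12 of case B turns as well. Now for the energies. Gas-phase electronic energy is meant, measured from the first minimum. You find an 8.0 kcal/mol barrier for case A and a barrier of 18.2 kcal/mol for case B. Each barrier comes from one starting conformer only. What of the two ends? The end minus the start of case A comes to 0.0 kcal/mol, and the two count as level; the end of case B lies at 0.1 kcal/mol against the start, which counts as level. A single saddle point was found for each molecule, and more may exist. Now set the two answers together. The barrier of case B is 10.2 kcal/mol higher than that of case A.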